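Note to self, start with what sits at the reacting atoms in the drawing: `[BH3-:5][NH3+:3].CC(C)OC[C:8](C)=[O:9]>>[BH2:5][NH2:3].CC(C)OC[C@@H:8](C)[OH:9]`.

As drawn, from left to right, this step is a transfer of two hydrogens from an amine borane to a carbonyl group.

The amine borane `[BH3-:5][NH3+:3]` has boron B5 bonded to nitrogen N3. B5 bears three hydrogens and a formal minus charge, and N3 bears three hydrogens and a formal plus charge. H5 is one of the hydrogens on B5, H3 one of those on N3. The partner `C[C:8](=[O:9])COC(C)C` is a ketone. Its carbonyl carbon C8 carries a methyl group and a methylene group, and that methylene links through an ether oxygen to an isopropyl group. O9 is the carbonyl oxygen. B5-H5 breaks and H5-C8 forms, so H5 passes from boron to carbon. H3-N3 breaks and H3-O9 forms, so H3 passes from nitrogen to oxygen. C8-O9 drops to a single bond. The products are `[BH2:5][NH2:3]`, with two hydrogens each on B5 and N3 and no formal charges, and the alcohol `CC(C)OC[C@@H:8](C)[OH:9]`. In that alcohol C8 holds the methyl group, the ether-bearing methylene, the former H5 and O9, and it is drawn with a defined configuration.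

Barriers are heights above the separated molecules; every barrier here is an electronic energy at B3LYP-D3(BJ)/def2-SVP; no structure was relaxed in a solvent model: each such model acts on the gas-phase geometries as they are.

This step's barrier is 9.3 kcal/mol in a conductor-like polarizable continuum model of acetonitrile and 10.7 kcal/mol in the SMD (solvation model based on density) continuum model of acetonitrile; the shift with the change of model is +1.4 kcal/mol.

In the class as counted, 292 steps, the shifts centre on a median of +1.4 kcal/mol, with eight of ten inside +1.1 kcal/mol to +1.6 kcal/mol; this step belongs to those counted and lies within that span.

If a further step of this class is in question, the barrier in the conductor-like model of acetonitrile plus 1.4 kcal/mol serves as the estimate of the one in the SMD model of acetonitrile; that estimate has a margin of 0.3 kcal/mol, the farthest that the span runs from its median; the margin speaks of the shift alone and leaves open whether either model is right.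

For the step at hand, 9.3 kcal/mol plus 1.4 kcal/mol gives 10.7 kcal/mol, the very value computed in the SMD model of acetonitrile, to the tenth; without the 1.4 kcal/mol of the rule the gap is 1.4 kcal/mol.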